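Which bonds have to be made and which broken in `[CH:6]#[N+:1][NH-:5].C[C:4](c1ccoc1)=[O:8]>>C[C@:4]1(c2ccoc2)[NH:5][N:1]=[CH:6][O:8]1`?

The step drawn here, read from left to right, is a 1,3-dipolar cycloaddition of a nitrile imine to a carbonyl group.

C6-O8 and N5-C4 are the two bonds to be made. Of the bonds already there, the double bond O8-C4 of the ketone drops to a single bond, and C6-N1, triple on the left, is a double bond on the right; no pair of atoms comes apart.

In the smaller molecule, C6 carries one hydrogen and is triply bonded to N1, which bears a formal positive charge. N1 is singly bonded to N5, which carries one hydrogen and bears a formal negative charge. The other molecule is a ketone with O8 as its carbonyl oxygen. Its carbonyl carbon C4 bears a methyl group and a furan ring, joined through a ring carbon that has no bond to the ring oxygen.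

The product carries no formal charges and holds a new ring of five atoms, made up of O8, C6, N1, N5 and C4. The hydrogen on C6 and the hydrogen on N5 stand on a ring atom each. C4 has four single bonds, to the methyl group, the furan ring, N5 and O8, and is drawn as a stereocentre of one configuration.

Both levels are run on one set of geometries, from B3LYP-D3(BJ)/def2-SVP; a reaction energy is the difference between the separate, relaxed molecules of the two sides; the comparison is of electronic energies in the gas phase.

From B3LYP-D3(BJ)/def2-SVP to ωB97M-V/def2-TZVP this step's reaction energy goes from -44.5 kcal/mol to -51.5 kcal/mol; that is a shift of -7.0 kcal/mol.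

In this class, with 67 steps counted, the shift has a median of -5.9 kcal/mol, eight of ten from -7.6 kcal/mol to -4.9 kcal/mol; among those counted, this step lies inside that span.

As to a further step of the class, take 5.9 kcal/mol off its reaction energy at B3LYP-D3(BJ)/def2-SVP to estimate the one at ωB97M-V/def2-TZVP, give or take 1.7 kcal/mol, that span's farthest reach from its median; what the margin covers is the shift's spread among the counted steps, not the error of either level.

This step by the rule: -44.5 kcal/mol less 5.9 kcal/mol comes to -50.4 kcal/mol; the value computed at ωB97M-V/def2-TZVP is -51.5 kcal/mol, a gap of 1.1 kcal/mol, inside the margin.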